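What sits on the atoms that will react? In `c1ccc([C:4]#[N+:6][CH2-:3])cc1` a phenyl ring stands on C4, N6 carries the formal positive charge, and C3 at the other end is a methylene end with the formal negative charge. In `COC(=O)C[C:2]#[CH:7]` C2 and C7 share the triple bond. C7 carries only its hydrogen, while C2 carries a methylene group, and that methylene group leads on to the ester group.

What must happen? Two new carbon-carbon bonds have to form, and the drawn partners leave open which end meets which. On the path named substituted carbon at substituted carbon, `c1ccc([C:4]#[N+:6][CH2-:3])cc1.COC(=O)C[C:2]#[CH:7]>>COC(=O)C[C:2]1=[CH:7][CH2:3][N:6]=[C:4]1c1ccccc1`, C4-C2 forms and C3-C7 forms. On the path named substituted carbon at unsubstituted carbon, `c1ccc([C:4]#[N+:6][CH2-:3])cc1.COC(=O)C[C:2]#[CH:7]>>COC(=O)C[C:2]1=[CH:7][C:4](c2ccccc2)=[N:6][CH2:3]1`, C4-C7 forms and C3-C2 forms. Each way closes a ring of five atoms, `COC(=O)C[C:2]1=[CH:7][CH2:3][N:6]=[C:4]1c1ccccc1` in the one case and `COC(=O)C[C:2]1=[CH:7][C:4](c2ccccc2)=[N:6][CH2:3]1` in the other. On the substituted carbon at substituted carbon path, the phenyl ring and the ester-bearing arm end on neighbouring ring atoms, C4 and C2. On the other path C7 lies between those two atoms.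

What should one expect before any calculation? The forecaster reasoned that C4 would have the larger frontier coefficient of the dipole. It reasoned that the acceptor orbital of the alkyne would have its larger coefficient at C7. The forecaster argued that matching large with large would favour C4 meeting C7 and C3 meeting C2. The forecaster argued that placing C4 on C2 would force the phenyl ring and the ester-bearing arm into the same region of space. The forecaster expected that the substituted carbon at unsubstituted carbon path would have the lower barrier. It guessed a clear but not large gap between the two.

The level is ωB97M-V/def2-TZVP//B3LYP-D3(BJ)/def2-SVP in the gas phase, the energies are given in electronic energy and a barrier is counted from the separated molecules, unless something else is named. On the direction of the gap: the blind forecast that the substituted carbon at unsubstituted carbon path would have the lower barrier does not hold: the barrier in electronic energy above the separated molecules at ωB97M-V/def2-TZVP//B3LYP-D3(BJ)/def2-SVP in the gas phase on the substituted carbon at substituted carbon path, 5.4 kcal/mol, is lower than that on the substituted carbon at unsubstituted carbon path, 7.9 kcal/mol. The blind forecast of 2.5 kcal/mol for the gap by which the substituted carbon at unsubstituted carbon path would lie below the other, both barriers taken in electronic energy above the separated molecules at ωB97M-V/def2-TZVP//B3LYP-D3(BJ)/def2-SVP in the gas phase, came out 5.0 kcal/mol too large.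

Those barriers raise the next question: how do the two transition states differ in their geometry? How close do the reacting carbons stand, and how much bond has each pair built? For the second of these a convention is needed: bond orders are Wiberg bond orders in the IAO basis, at B3LYP-D3(BJ)/def2-SVP.

Take the substituted carbon at substituted carbon path. C4-C2 at the transition state of the substituted carbon at substituted carbon path, 2.44 Å, and C3-C7, 2.46 Å, are about the same. Do the bond orders say the same of this pair? C4-C2 has covered 19% of the way to its product bond order at the transition state of the substituted carbon at substituted carbon path, and C3-C7 has covered 21% of the way to its product bond order. At the transition state of the substituted carbon at substituted carbon path, C3-C7 and C4-C2 are about equally far along.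

Now the other pairing. C4-C7 at the transition state of the substituted carbon at unsubstituted carbon path, 2.43 Å, is shorter than C3-C2, 2.54 Å. Does that difference in distance carry over to the bond orders? C4-C7 has covered 19% of the way to its product bond order at the transition state of the substituted carbon at unsubstituted carbon path, and C3-C2 has covered 19% of the way to its product bond order. C4-C7 and C3-C2 are about equally far along at the transition state of the substituted carbon at unsubstituted carbon path.

Where do the saddle points stand along their paths? The transition state is early in both paths.

What can be said of the fork itself? The substituted carbon at substituted carbon path is favoured over the substituted carbon at unsubstituted carbon path, of the paths computed. In numbers, the barrier in electronic energy above the separated molecules at ωB97M-V/def2-TZVP//B3LYP-D3(BJ)/def2-SVP in the gas phase of the substituted carbon at substituted carbon path lies 2.5 kcal/mol below that of the substituted carbon at unsubstituted carbon path.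

Is anything to be read from the products? The reaction energy in electronic energy between the separate, relaxed molecules of the two sides at ωB97M-V/def2-TZVP//B3LYP-D3(BJ)/def2-SVP in the gas phase on the substituted carbon at unsubstituted carbon path, -98.3 kcal/mol, and that on the substituted carbon at substituted carbon path, -97.3 kcal/mol, are about the same. One check remains, the barriers at the level used for the geometries. The barrier in electronic energy above the separated molecules at B3LYP-D3(BJ)/def2-SVP in the gas phase on the substituted carbon at unsubstituted carbon path, 4.7 kcal/mol, is higher than that on the substituted carbon at substituted carbon path, 1.9 kcal/mol.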